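`CCC(=O)[C:5]1=[CH:3][O:6][C:1]1(C)C>>CCC(=O)[C:5]([CH:3]=[O:6])=[C:1](C)C`

`CC(C)C[C:5]1=[CH:3][O:6][C:1]1(C)C>>CC(C)C[C:5]([CH:3]=[O:6])=[C:1](C)C`

Read from left to right, both reactions drawn here are of one class: each is a four-electron ring opening of a 2H-oxete.

The two reactants differ in one group, the substituent on C5: the propanoyl member carries a propanoyl group there, the isobutyl member an isobutyl group. In the propanoyl member, a ketone carbonyl carbon is bonded directly to C5 and bears an ethyl group; in the isobutyl member, a methylene carbon is bonded to C5 and bears a carbon with two methyl groups. Each reactant contains a four-membered ring of one oxygen and three carbons. Within that ring, C5 is double-bonded to C3, C3 carries a hydrogen and is single-bonded to O6, O6 is single-bonded to C1, and C1, which carries two methyl groups, is single-bonded to C5. In both reactions O6-C1 breaks and no bond forms, so the ring opens. O6-C3 rises to a double bond, C5-C1 rises to a double bond, and C3-C5 drops to a single bond. The varied group thus sits on an atom that neither gains nor loses a bonded neighbour, next to C1, an end of the breaking bond. Each product is an open-chain alkene with an aldehyde group, made up of C3 and O6, on C5. The propanoyl member's product also retains the ketone carbonyl.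

Electronic energy and the gas phase hold for every barrier here; the geometries come from B3LYP-D3(BJ)/def2-SVP for both levels; which barrier is the lower is said only for gaps over 1.0 kcal/mol; the zero of both barriers is the reactant at its lowest located minimum.

The propanoyl member comes to a barrier of 20.7 kcal/mol at B3LYP/def2-SVP, the isobutyl member to one of 26.6 kcal/mol: the propanoyl member has the lower one, by 5.9 kcal/mol.

The propanoyl member's barrier stands at 19.7 kcal/mol and the isobutyl member's at 25.8 kcal/mol at B3LYP-D3(BJ)/def2-SVP; the gap is 6.1 kcal/mol, and the lower barrier is the propanoyl member's.

Set against B3LYP/def2-SVP, B3LYP-D3(BJ)/def2-SVP moves the propanoyl member's barrier by -1.0 kcal/mol and the isobutyl member's by -0.8 kcal/mol: the gap (the isobutyl member's barrier less the propanoyl member's) goes from +5.9 kcal/mol to +6.1 kcal/mol and so moves by 0.2 kcal/mol.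

Taking the counted pairs of the class together, 368 pairs of 264 reactions, a single barrier moves by a median of 0.5 kcal/mol, the gap of a pair by a median of 0.2 kcal/mol, signs left aside; eight of ten gaps keep within 0.4 kcal/mol; where the gap is called at B3LYP/def2-SVP, in 294 pairs, the order holds at B3LYP-D3(BJ)/def2-SVP in 290, turns in none and is too close to call in 4; the count holds this pair too.

If a further pair of this class is in question, the estimate of the gap at B3LYP-D3(BJ)/def2-SVP is the gap at B3LYP/def2-SVP, to within 0.4 kcal/mol in eight cases of ten; the barriers themselves move at least twice as far: 0.5 kcal/mol in the median against 0.2 kcal/mol; the 0.4 kcal/mol comes from the spread of the gaps' moves and holds nothing of the error of either level.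

For this pair the gap's move is 0.2 kcal/mol: within the 0.4 kcal/mol of eight in ten; the order of the two holds, with the propanoyl member the lower at B3LYP/def2-SVP as at B3LYP-D3(BJ)/def2-SVP.

How often such an estimate holds was counted on some computed cases of the class; for further cases it may hold less often.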